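`CC[C:5](=[CH2:1])[CH:4]=[O:2].C1[CH:8]=[CH:9]1>>CC[C:5]1=[CH:4][O:2][C@H:9]2C[C@H:8]2[CH2:1]1`

`F[C:5](=[CH2:1])[CH:4]=[O:2].C1[CH:8]=[CH:9]1>>F[C:5]1=[CH:4][O:2][C@H:9]2C[C@H:8]2[CH2:1]1`

As drawn, from left to right, either reaction is a hetero-Diels-Alder reaction of a heterodiene with an alkene.

The one change between the two structures stands on C5: the ethyl member carries an ethyl group there, and the fluoro member a fluorine atom. In each member the heterodiene is an unsaturated aldehyde, its four-atom chain running from the methylene end C1 through C5 and the aldehyde carbon C4 to the aldehyde oxygen O2. The partner in both is cyclopropene, a three-membered ring whose double bond joins C8 and C9. In both reactions two bonds form, C1-C8 and O2-C9. C1-C5, C4-O2 and C8-C9 each drop to a single bond, and C5-C4 rises to a double bond. The changed group thus sits on an inner carbon of the heterodiene, next to C1, an atom that gains a bond. Each product has a six-membered ring of O2, C4, C5, C1, C8 and C9, fused at C8 and C9 to the three-membered ring, with the ethyl group or the fluorine atom on C5.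

All barriers here are electronic energies in the gas phase; one set of geometries, from B3LYP-D3(BJ)/def2-SVP, serves both levels; which barrier is the lower is said only for gaps over 1.0 kcal/mol; either member's barrier starts from the separated molecules.

The ethyl member's barrier stands at 8.3 kcal/mol and the fluoro member's at 6.2 kcal/mol at B3LYP-D3(BJ)/def2-SVP; the fluoro member's is the lower by 2.1 kcal/mol.

At B3LYP-D3(BJ)/def2-TZVP one finds a barrier of 11.5 kcal/mol for the ethyl member and of 9.3 kcal/mol for the fluoro member, a gap of 2.2 kcal/mol with the fluoro member as the lower.

Set against B3LYP-D3(BJ)/def2-SVP, B3LYP-D3(BJ)/def2-TZVP moves the ethyl member's barrier by +3.2 kcal/mol and the fluoro member's by +3.1 kcal/mol; the gap, the fluoro member's barrier less the ethyl member's, goes from -2.1 kcal/mol to -2.2 kcal/mol: a move of 0.1 kcal/mol.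

Taking the counted pairs of the class together, 110 pairs of 138 reactions, the sizes of the moves have these medians: 3.7 kcal/mol for a barrier, 0.3 kcal/mol for a gap; for eight of ten gaps the move is 0.6 kcal/mol or less; 65 of the pairs have a gap that is called at B3LYP-D3(BJ)/def2-SVP: at B3LYP-D3(BJ)/def2-TZVP the order is kept in 63 of these, turned round in none and too close to call in 2; this pair is one of those counted.

If a further pair of this class is in question, what the gap is at B3LYP-D3(BJ)/def2-SVP serves as the estimate at B3LYP-D3(BJ)/def2-TZVP, and eight of ten stay within 0.6 kcal/mol of that; a barrier by itself moves by 3.7 kcal/mol in the median, at least twice as far as a gap (0.3 kcal/mol); how true either level is lies outside these numbers.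

For this pair the gap's move is 0.1 kcal/mol: within the 0.6 kcal/mol that covers eight cases of ten; the pair's order holds: the fluoro member has the lower barrier at B3LYP-D3(BJ)/def2-SVP and at B3LYP-D3(BJ)/def2-TZVP.

How often such an estimate holds was counted on some computed cases of the class; for further cases it may hold less often.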